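Let us put the step on the board: `[CH:5]#[N+:8][CH2-:6].CN(C)C(=O)[C:3]1=[CH:2]CCC1>>CN(C)C(=O)[C@@:3]12CCC[C@@H:2]1[CH:5]=[N:8][CH2:6]2`. The forecaster pictured C5, N8 and C6 as a three-atom dipole that would add across the alkene C2-C3.

As drawn, from left to right, this step is a 1,3-dipolar cycloaddition of a nitrile ylide to an alkene.

Partner A is `[CH:5]#[N+:8][CH2-:6]`, which bears C5, C6 and N8, and partner B is `CN(C)C(=O)[C:3]1=[CH:2]CCC1`, which bears C2 and C3.

Before we go on, look at what is drawn. C3 carries the dimethylamide group, and C2 carries one hydrogen. Bonds C5-C2 and C6-C3 form, and C3 ends up with four carbon neighbours.

Now back to the reasoning from the structures alone. The forecaster reasoned that partner A would donate from a high-lying occupied orbital into the empty orbital of partner B. It reasoned that the dimethylamide group would lower and polarize that empty orbital, and that C2 would be the electron-poor carbon. The forecaster expected C5-C2 to run ahead on that polarization. It expected C6-C3 to lag, since C3 would become quaternary. So the two distances at the saddle point should differ clearly, with C5-C2 the shorter.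

Then the height of the climb. The forecaster judged partner A to be among the most reactive dipoles, and it expected the amide to help further. It thought the trisubstituted ring alkene and the closing bicycle would cost something, and that an amide would be a weaker acceptor than an ester. The forecaster weighed these against each other to reach one estimate. It reasoned that trading a pi bond and a charge-separated dipole for two sigma bonds would release much energy, and that the transition state should therefore be early.

Let us turn to the calculation. Here the level is ωB97M-V/def2-TZVP//B3LYP-D3(BJ)/def2-SVP in the gas phase, energies are told in electronic energy and a barrier is measured from the separated molecules, save where something else is named.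

We start at the saddle point, which has a single imaginary frequency of 386i cm-1. The optimised structure has a C5-C2 distance of 2.38 Å at the transition state. The forecast of 2.22 Å for C5-C2 was 0.16 Å too short.

Next we look across the ring that is closing, where we read a C6-C3 distance of 2.51 Å. The forecast of 2.60 Å for C6-C3 was 0.09 Å too long, which counts as a hit.

For scale, let us write the finished bonds beside these: the path ends with a C5-C2 distance of 1.51 Å at the product end of the path and a C6-C3 distance of 1.57 Å.

How far have the bonds come? By bond order is meant the Wiberg bond order in the IAO basis, by charge the IAO charge, at B3LYP-D3(BJ)/def2-SVP. At the saddle point we find a bond order of 0.26 for C5-C2 at the transition state and a bond order of 0.21 for C6-C3. C5-C2 has covered 26% of the way to its product bond order, and C6-C3 has covered 22% of the way to its product bond order. On average the two forming bonds stand at 24% of their change in bond order. The blind forecast that the transition state would be early holds: the saddle point is early. C5-C2 and C6-C3 are about equally far along at the transition state.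

What does it cost to reach this geometry? The calculation asks for 10.8 kcal/mol of electronic energy to distort partner A into its transition-state shape at B3LYP-D3(BJ)/def2-SVP in the gas phase. Partner B needs 5.7 kcal/mol of electronic energy to distort partner B into its transition-state shape at B3LYP-D3(BJ)/def2-SVP in the gas phase. Between the two, once bent, we have an electronic interaction energy of -14.2 kcal/mol between the two distorted partners at the transition state at B3LYP-D3(BJ)/def2-SVP in the gas phase.

Now the energies of the step as a whole. Across the reaction we have a -76.5 kcal/mol reaction energy in electronic energy between the separate, relaxed molecules of the two sides at ωB97M-V/def2-TZVP//B3LYP-D3(BJ)/def2-SVP in the gas phase.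

On the climb itself, we note one figure on the board, a barrier of 2.2 kcal/mol in electronic energy above the separated molecules at B3LYP-D3(BJ)/def2-SVP in the gas phase. Beneath it we write the figure for our comparison, a barrier of 5.0 kcal/mol in electronic energy above the separated molecules at ωB97M-V/def2-TZVP//B3LYP-D3(BJ)/def2-SVP in the gas phase. The blind forecast of 8.0 kcal/mol for the barrier in electronic energy above the separated molecules at ωB97M-V/def2-TZVP//B3LYP-D3(BJ)/def2-SVP in the gas phase was 3.0 kcal/mol too high.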